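In this step, `CC(C[CH:8](C)C)[C:1](N)=[O:2]>>CC1C[C:8](C)(C)[C:1]1(N)[OH:2]`, an amino group and a doubly bonded O2 stand on C1, while two methyl groups, a methylene group and H8 stand on C8. By its class are meant the steps of two public data sets, computed anew, that share its pattern of bonds formed, broken and changed in order between the same elements. The reactant is a single open-chain molecule, a primary amide, with C1 as its carbonyl carbon and O2 as its carbonyl oxygen. C1 is also joined to a methine carbon that carries a methyl group. That methine carbon is linked through the methylene group to C8, a tertiary carbon. Along the chain, three bonds separate C1 from C8, and two carbons stand between them. One molecule goes in and one comes out, and every change lies within this chain. Two bonds form, one breaks, and one drops in order. C8-C1 forms, a new carbon-carbon bond between the tertiary carbon and the carbonyl carbon. C8-H8 breaks and O2-H8 forms, which takes H8 from carbon to oxygen. C1-O2 drops to a single bond. At the saddle point, the reacting atoms C8, H8, O2 and C1 form a ring of four atoms. The amino group stays on C1, and none of its bonds changes. The product contains a new four-membered carbocycle made up of C1, C8, the methylene carbon and the methine carbon. In this ring, C1 bears the amino group and a hydroxyl group made up of O2 and the former H8, and C8 bears two methyl groups and no hydrogen. Electronic energies in the gas phase, barriers from the minimum at the reactant end of the path; both levels on geometries from B3LYP-D3(BJ)/def2-SVP. -1.5 kcal/mol: by so much this step's barrier moves from M06-2X/def2-TZVP, 90.3 kcal/mol, to ωB97M-V/def2-TZVP, 88.8 kcal/mol. Over 95 steps of the class, computed alike, that change has a median of -0.4 kcal/mol; its middle eight tenths run from -1.8 kcal/mol to +0.6 kcal/mol: this step lies inside that span. The class's median move, -0.4 kcal/mol, is small: what counts on a next step of this class computed alike is the allowance: the barrier at M06-2X/def2-TZVP with the median added came within 1.4 kcal/mol of the barrier at ωB97M-V/def2-TZVP in eight of ten or more of these steps. This step's own sum, 89.9 kcal/mol, misses its barrier at ωB97M-V/def2-TZVP by 1.1 kcal/mol: within the allowance; without the median added the miss is 1.5 kcal/mol; this step is one of the 95 steps counted.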